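In `CC(=O)[C:6]#[N+:8][O-:7].CCS(=O)(=O)[C:4]#[N:5]>>CCS(=O)(=O)[c:4]1[o:7][n:8][c:6](C(C)=O)[n:5]1`, an acetyl group sits on C6 of the nitrile oxide and an ethylsulfonyl group sits on C4 of the nitrile. As drawn, from left to right, this step is a 1,3-dipolar cycloaddition of a nitrile oxide to a nitrile. The nitrile oxide is a chain of three atoms, C6, N8 and O7: C6 is joined to N8 by a triple bond, N8 carries a formal positive charge, and O7, singly bonded to N8, carries a formal negative charge. The one substituent on C6 is attached through its carbonyl carbon, which also carries a methyl group. In the nitrile, C4 is joined to N5 by a triple bond, and N5 is terminal, bonded to C4 alone. The one substituent on C4 is attached through sulfur, which bears two oxo groups and an ethyl group. Neither C4 nor C6 carries a hydrogen. Two bonds form: C6-N5 joins the carbon of the nitrile oxide to the nitrogen of the nitrile, and O7-C4 joins the oxygen of the nitrile oxide to the carbon of the nitrile. Of the two ways of pairing these ends, the one drawn bonds the oxygen to the carbon that bears the sulfonyl group. With localised bonds written in the product, C6-N8 drops to a double bond and N5-C4 drops to a double bond. N8-O7 is drawn as a single bond on both sides of the arrow, and the formal charges on N8 and O7 are absent from the product. No bond within the acetyl or ethylsulfonyl group changes as drawn. New in the product is a five-membered ring of O7, N8, C6, N5 and C4, in which C4 bears the ethylsulfonyl group and C6 the acetyl group. Electronic energies in the gas phase, barriers from the separated molecules; both levels on geometries from B3LYP-D3(BJ)/def2-SVP. -3.0 kcal/mol: by so much this step's barrier moves from M06-2X/def2-TZVP, 12.2 kcal/mol, to ωB97M-V/def2-TZVP, 9.2 kcal/mol. Its class, 56 steps computed alike, has a median of -2.9 kcal/mol for that change, with eight of ten from -3.3 kcal/mol to -2.1 kcal/mol: this step lies inside that span. What to allow for on a next step of this class computed alike: 0.8 kcal/mol around the barrier at M06-2X/def2-TZVP with the class's median added, as in eight of ten or more of these steps. For this step the sum is 9.3 kcal/mol and the barrier at ωB97M-V/def2-TZVP 9.2 kcal/mol: 0.1 kcal/mol apart, within the allowance; taken as it is, the barrier at M06-2X/def2-TZVP misses that at ωB97M-V/def2-TZVP by 3.0 kcal/mol; this step is itself among the 56 steps counted.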